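Two bonds have to break in `N#CC[C:6]1=[CH:4][CH2:3][C:2](=O)[O:9][C@H:7]1c1ccccc1>>N#CC/[C:6]([CH:4]=[CH2:3])=[CH:7]\c1ccccc1.O=[C:2]=[O:9]`: C3-C2 and C7-O9. The drawing shows no new bond between atoms that start out unbonded. Take the reactant, `N#CC[C:6]1=[CH:4][CH2:3][C:2](=O)[O:9][C@H:7]1c1ccccc1`, and walk around its ring: C2, C3, C4, C6, C7 and O9, six members in all. C7 carries the phenyl group, C6 carries the cyanomethyl group, and C2 carries a carbonyl oxygen. Cut the two bonds and what leaves? C2 departs with O9 and its carbonyl oxygen as `O=[C:2]=[O:9]`, and O9-C2 rises to a double bond. What remains of the ring? The four carbons C3, C4, C6 and C7 make up the diene `[CH2:3]=[CH:4]/[C:6](=[CH:7]/c1ccccc1)CC#N`: C3-C4 rises to a double bond, C6-C7 rises to a double bond, and C4-C6 drops to a single bond. As drawn, from left to right, this step is a retro-hetero-Diels-Alder loss of carbon dioxide from a 3,6-dihydro-2-pyranone to a diene.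

So how high is the saddle point on the way there, and does the whole step cost energy or release it? How far do those answers differ from level to level? The saddle point and the minima on both sides were optimised at B3LYP-D3(BJ)/def2-SVP, and every other level here is a single point on those geometries. One convention before any energy: the level is B3LYP-D3(BJ)/def2-SVP in the gas phase and the energies are given in electronic energy, unless something else is named; a barrier is counted from the reactant at its lowest located minimum. You start from a barrier in electronic energy above the reactant at its lowest located minimum at B3LYP-D3(BJ)/def2-SVP in the gas phase that comes to 35.4 kcal/mol. Beside it stands a reaction energy of -0.1 kcal/mol in electronic energy between the separate, relaxed molecules of the two sides at B3LYP-D3(BJ)/def2-SVP in the gas phase.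

Now the basis set changes: what does B3LYP-D3(BJ)/6-31G(d) give? You read a barrier in electronic energy above the reactant at its lowest located minimum at B3LYP-D3(BJ)/6-31G(d)//B3LYP-D3(BJ)/def2-SVP in the gas phase that comes to 34.2 kcal/mol. For the whole step, the calculation has a reaction energy of 0.6 kcal/mol in electronic energy between the separate, relaxed molecules of the two sides at B3LYP-D3(BJ)/6-31G(d)//B3LYP-D3(BJ)/def2-SVP in the gas phase. In electronic energy in the gas phase, the change from B3LYP-D3(BJ)/def2-SVP to B3LYP-D3(BJ)/6-31G(d)//B3LYP-D3(BJ)/def2-SVP lowers the barrier, counted from the reactant at its lowest located minimum, by 1.2 kcal/mol.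

What about PBE0-D3(BJ)/def2-TZVP, with another functional and another basis set? Here you find a barrier in electronic energy above the reactant at its lowest located minimum at PBE0-D3(BJ)/def2-TZVP//B3LYP-D3(BJ)/def2-SVP in the gas phase that comes to 38.1 kcal/mol. The two sides of the reaction are separated by a reaction energy of 1.7 kcal/mol in electronic energy between the separate, relaxed molecules of the two sides at PBE0-D3(BJ)/def2-TZVP//B3LYP-D3(BJ)/def2-SVP in the gas phase. In electronic energy in the gas phase, the change from B3LYP-D3(BJ)/def2-SVP to PBE0-D3(BJ)/def2-TZVP//B3LYP-D3(BJ)/def2-SVP raises the barrier, counted from the reactant at its lowest located minimum, by 2.7 kcal/mol.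

And M06-2X/6-311+G(d,p), the remaining one? Its answer is a barrier in electronic energy above the reactant at its lowest located minimum at M06-2X/6-311+G(d,p)//B3LYP-D3(BJ)/def2-SVP in the gas phase that comes to 43.0 kcal/mol. For the whole step, you have a reaction energy of 0.4 kcal/mol in electronic energy between the separate, relaxed molecules of the two sides at M06-2X/6-311+G(d,p)//B3LYP-D3(BJ)/def2-SVP in the gas phase. In electronic energy in the gas phase, the change from B3LYP-D3(BJ)/def2-SVP to M06-2X/6-311+G(d,p)//B3LYP-D3(BJ)/def2-SVP raises the barrier, counted from the reactant at its lowest located minimum, by 7.6 kcal/mol.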